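`[H]/N=[C:3]([C:8](N)=O)/[C:2](C)=[N:9]/C`

Look at which bonds have to be made and broken in this step. C8-N9 forms, and C8-C3 breaks. Here is the whole change with its labels: `[H]/N=[C:3]([C:8](N)=O)/[C:2](C)=[N:9]/C>>C[N:9]([C:8](N)=O)[C:2](C)=[C:3]=N`.

What does that mean in plain words? In the reactant `[H]/N=[C:3]([C:8](N)=O)/[C:2](C)=[N:9]/C` the amide carbon C8 is attached to C3, the carbon of the imine that carries a hydrogen on its nitrogen. C3 is joined to C2, and C2 carries a methyl group and a double bond to N9, which bears a methyl group of its own. In the product `C[C:2](=[C:3]=N)[N:9](C)[C:8](N)=O` the amide group stands on N9. Follow the drawn bonds along the chain: C3-C2 rises to a double bond, and C2-N9 drops to a single bond.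

Which atoms take part at the saddle point? C8, C3, C2 and N9, and there they form a ring of four atoms. The amide carbon passes from one end of the C3, C2, N9 chain to the other end.

Now you need an energy, and an energy always belongs to a level. A word on bookkeeping: what follows is electronic energy at B3LYP-D3(BJ)/def2-SVP in the gas phase wherever nothing else is named, with each barrier counted from the minimum at the reactant end of the path. The geometries come from B3LYP-D3(BJ)/def2-SVP; the other two levels are single points on those structures.

How high is the climb for this shift of the amide group, and how much does the answer depend on the level that you ask? Take all three side by side: with the saddle point and the minima on both sides kept as optimised at B3LYP-D3(BJ)/def2-SVP, the barrier in electronic energy above the minimum at the reactant end of the path in the gas phase comes to 63.3 kcal/mol at B3LYP-D3(BJ)/def2-SVP, 63.4 kcal/mol at B3LYP/def2-SVP and 62.4 kcal/mol at ωB97M-V/def2-TZVP.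

What happens when the same functional and basis set are used with the dispersion term left off? You find that, set against B3LYP-D3(BJ)/def2-SVP, B3LYP/def2-SVP//B3LYP-D3(BJ)/def2-SVP moves the barrier, counted from the minimum at the reactant end of the path, by 0.1 kcal/mol, which counts as about the same, both in electronic energy in the gas phase. For the energy of the step, this level returns a reaction energy of 13.8 kcal/mol in electronic energy between the minima at the two ends of the path at B3LYP/def2-SVP//B3LYP-D3(BJ)/def2-SVP in the gas phase, and the geometry's own level yields a reaction energy of 13.8 kcal/mol in electronic energy between the minima at the two ends of the path at B3LYP-D3(BJ)/def2-SVP in the gas phase.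

And the third level? Here, set against B3LYP-D3(BJ)/def2-SVP, ωB97M-V/def2-TZVP//B3LYP-D3(BJ)/def2-SVP moves the barrier, counted from the minimum at the reactant end of the path, by 1.0 kcal/mol, which counts as about the same, both in electronic energy in the gas phase. For the step as a whole it delivers a reaction energy of 13.0 kcal/mol in electronic energy between the minima at the two ends of the path at ωB97M-V/def2-TZVP//B3LYP-D3(BJ)/def2-SVP in the gas phase.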